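Take the bonds in `CC(=O)c1ccc(-[n:2]2[n:5][c:4](C)[o:8][c:6]2=O)cc1>>CC(=O)c1ccc([N-:2][N+:5]#[C:4]C)cc1.O=[C:6]=[O:8]`: C4-O8 breaks, N2-C6 breaks, and no new bond appears between any two atoms. What do you have on the left? You have a five-membered ring made of N2, N5, C4, O8 and C6. N2 carries a benzene ring, and that benzene ring holds an acetyl group in the para position. C4 carries a methyl group. C6 carries a carbonyl oxygen outside the ring. Go round the ring and you meet N2 bonded to N5, N5 to C4, C4 to O8, O8 to C6, and C6 back to N2.

Now make the two cuts. What falls out? The ring opens into two fragments. C6 and O8 leave, taking the carbonyl oxygen with them, and you have carbon dioxide, `O=C=O`. N2, N5 and C4 stay as an open chain, with the benzene ring on N2 and the methyl group on C4, and that chain is `CC#[N+][N-]c1ccc(C(C)=O)cc1`.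

What has to change in the bonds that remain? C6-O8 rises to a double bond, so C6 ends with a double bond to each of its oxygens. C4-N5 is drawn as a triple bond in the product. N5 bears a formal positive charge there and N2 a formal negative charge, so the chain is neutral overall. You can carry the acetyl group, the benzene ring and the methyl group through unaltered. One neutral molecule gives two neutral molecules.

How high is the barrier on this path? Energies are electronic, at B3LYP-D3(BJ)/def2-SVP; the barrier is counted from the minimum at the reactant end of the path; each number in a solvent rests on single points at the gas-phase geometries and is set against the gas phase; 0.5 kcal/mol or less counts as about the same. For the step as drawn, the calculation finds a barrier of 53.3 kcal/mol in the gas phase. In acetonitrile the conductor-like model lowers the barrier by 4.1 kcal/mol and SMD lowers it by 3.9 kcal/mol. In toluene the conductor-like model lowers the barrier by 2.1 kcal/mol and SMD lowers it by 2.0 kcal/mol. In the conductor-like model the barrier comes out 2.0 kcal/mol lower in acetonitrile than in toluene. Charges are IAO charges. The labelled atoms are N2 and N5, the two ring nitrogens, C4 and C6, the two ring carbons, and O8, the ring oxygen; C4-O8 and N2-C6 break, C6-O8 rises to a double bond, and C4-N5 is drawn as a triple bond in the product. Signs aside, the labelled atoms bear about as much charge at the transition state as at the reactant end of the path. Of every 100 steps computed alike whose labelled atoms bear about as much charge, signs aside, at the transition state, acetonitrile in the conductor-like model lowers the barrier in 46, leaves it about the same in 36 and raises it in 18: this step is one of the 46 with the lower barrier; in SMD acetonitrile lowers this step's barrier.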